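`[H]/N=C/[C:6](N)=[C:1](/[OH:5])[C:9](N)=O`

The bonds change in a ring of three atoms at the saddle point: C1, C6 and C9. What do these atoms carry in the reactant `[H]/N=C/[C:6](N)=[C:1](/[OH:5])[C:9](N)=O`? C1 holds the hydroxyl oxygen O5 and the carbon C9 of the amide group. C6 is joined to C1 by a double bond and bears an amino group and the imine arm.

What has to happen to reach the product `[H]/N=C/[C:6](N)([C:9](N)=O)/[C-:1]=[O+:5]/[H]`? The amide group moves from one carbon to its neighbour. C9-C6 forms and C1-C9 breaks. C1-C6 drops to a single bond, and C1-O5 rises to a double bond. In the product as drawn, C1 has a formal negative charge and O5, still with its hydrogen, a formal positive one. C6 now has four single bonds.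

Where do the geometries come from? The saddle point and the minima on both sides of it were optimised at B3LYP-D3(BJ)/def2-SVP in the gas phase; each of the two other levels is a single point on those geometries.

How is an energy to be read in what comes next? The convention is this: unless something else is named, an energy here is an electronic energy at B3LYP-D3(BJ)/def2-SVP in the gas phase, and a barrier is counted from the minimum at the reactant end of the path.

How much does the height of this saddle point move when the level changes, and which way? Taking the levels one by one, going from B3LYP-D3(BJ)/def2-SVP to M06-2X/def2-TZVP//B3LYP-D3(BJ)/def2-SVP, in electronic energy in the gas phase, lowers the barrier, counted from the minimum at the reactant end of the path, by 2.2 kcal/mol.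

And at the third level? There, going from B3LYP-D3(BJ)/def2-SVP to ωB97M-V/def2-TZVP//B3LYP-D3(BJ)/def2-SVP, in electronic energy in the gas phase, lowers the barrier, counted from the minimum at the reactant end of the path, by 4.1 kcal/mol.

How high, then, is the climb for the migrating amide group at each of the three levels? In the same order of levels, on the geometries optimised at B3LYP-D3(BJ)/def2-SVP, the saddle point's and those of the minima on both sides, the barrier in electronic energy above the minimum at the reactant end of the path in the gas phase comes to 67.0 kcal/mol at B3LYP-D3(BJ)/def2-SVP, 64.8 kcal/mol at M06-2X/def2-TZVP and 62.9 kcal/mol at ωB97M-V/def2-TZVP.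

What does the step cost between its two ends? At the geometry's own level the calculation finds a reaction energy of 57.9 kcal/mol in electronic energy between the minima at the two ends of the path at B3LYP-D3(BJ)/def2-SVP in the gas phase.

The second level has a reaction energy of 54.8 kcal/mol in electronic energy between the minima at the two ends of the path at M06-2X/def2-TZVP//B3LYP-D3(BJ)/def2-SVP in the gas phase.

The third level comes out with a reaction energy of 51.2 kcal/mol in electronic energy between the minima at the two ends of the path at ωB97M-V/def2-TZVP//B3LYP-D3(BJ)/def2-SVP in the gas phase.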